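In this step the bonds change in a ring of five atoms at the saddle point, the reacting atoms of `COC[C@H:5]([C:6]#[C:1]C)[O:4][S:9]C>>COC[CH:5]=[C:6]=[C:1](C)[S@:9](C)=[O:4]`. As drawn, from left to right, this step is a [2,3]-sigmatropic rearrangement of a propargylic sulfenate to an allenyl sulfoxide.

Which bonds does the drawing ask to change? In the reactant, S9 carries a methyl group and is bonded to O4, and O4 is bonded to C5. C5 bears a methoxymethyl group and the alkyne carbon C6, and C1, the far alkyne carbon, carries the other methyl group. C1-S9 forms and C5-O4 breaks. C6-C5 rises to a double bond, and O4-S9 is drawn double in the product. C1-C6, triple in the reactant, is drawn double in the product, and C6 ends up as the central carbon of an allene.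

At which level were the structures found? The saddle point and the minima on both sides were optimised at B3LYP-D3(BJ)/def2-SVP, and each other level here is a single point on those geometries. That leaves three open questions. How high is the barrier at the geometry's own level? What does each other level give? And how does the product stand against the reactant?

The barrier needs a convention: energies are given in electronic energy at B3LYP-D3(BJ)/def2-SVP in the gas phase and a barrier is counted from the reactant at its lowest located minimum, unless something else is named. For the level of the geometries, the calculation arrives at a barrier that comes to 19.8 kcal/mol in electronic energy above the reactant at its lowest located minimum at B3LYP-D3(BJ)/def2-SVP in the gas phase.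

What do the other levels give for this saddle point? Taking one functional after another, the series opens with a barrier that comes to 20.8 kcal/mol in electronic energy above the reactant at its lowest located minimum at PBE0-D3(BJ)/def2-SVP//B3LYP-D3(BJ)/def2-SVP in the gas phase. A change of basis set alone brings a barrier that comes to 16.5 kcal/mol in electronic energy above the reactant at its lowest located minimum at PBE0-D3(BJ)/def2-TZVP//B3LYP-D3(BJ)/def2-SVP in the gas phase. Another functional with another basis set gives a barrier that comes to 27.1 kcal/mol in electronic energy above the reactant at its lowest located minimum at M06-2X/6-31G(d)//B3LYP-D3(BJ)/def2-SVP in the gas phase. The series closes with a barrier that comes to 24.7 kcal/mol in electronic energy above the reactant at its lowest located minimum at ωB97X-D/6-311+G(d,p)//B3LYP-D3(BJ)/def2-SVP in the gas phase.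

Where does the product lie at each level? The level of the geometries has a reaction energy that comes to 6.4 kcal/mol in electronic energy between the reactant and the product, each at its lowest located minimum at B3LYP-D3(BJ)/def2-SVP in the gas phase. Next comes a reaction energy that comes to 5.3 kcal/mol in electronic energy between the reactant and the product, each at its lowest located minimum at PBE0-D3(BJ)/def2-SVP//B3LYP-D3(BJ)/def2-SVP in the gas phase, and then a reaction energy that comes to -6.1 kcal/mol in electronic energy between the reactant and the product, each at its lowest located minimum at PBE0-D3(BJ)/def2-TZVP//B3LYP-D3(BJ)/def2-SVP in the gas phase. The remaining levels have a reaction energy that comes to 9.7 kcal/mol in electronic energy between the reactant and the product, each at its lowest located minimum at M06-2X/6-31G(d)//B3LYP-D3(BJ)/def2-SVP in the gas phase and a reaction energy that comes to 5.4 kcal/mol in electronic energy between the reactant and the product, each at its lowest located minimum at ωB97X-D/6-311+G(d,p)//B3LYP-D3(BJ)/def2-SVP in the gas phase.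

How far does each barrier stand from the one at the level of the geometries? In the same order of levels, going from B3LYP-D3(BJ)/def2-SVP to PBE0-D3(BJ)/def2-TZVP//B3LYP-D3(BJ)/def2-SVP, in electronic energy in the gas phase, lowers the barrier, counted from the reactant at its lowest located minimum, by 3.3 kcal/mol. For the next functional, going from B3LYP-D3(BJ)/def2-SVP to M06-2X/6-31G(d)//B3LYP-D3(BJ)/def2-SVP, in electronic energy in the gas phase, raises the barrier, counted from the reactant at its lowest located minimum, by 7.3 kcal/mol. For the closing level of the series, going from B3LYP-D3(BJ)/def2-SVP to ωB97X-D/6-311+G(d,p)//B3LYP-D3(BJ)/def2-SVP, in electronic energy in the gas phase, raises the barrier, counted from the reactant at its lowest located minimum, by 4.9 kcal/mol. By experiment this kind of rearrangement runs downhill, even where a calculation makes it uphill: in solution, propargylic sulfenates as a rule turn wholly into the allenyl sulfoxides.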